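Student: How high is the barrier for splitting this four-membered ring into two fragments, and does that number stay put in other surroundings?

Tutor: Let us begin with the drawing, `COc1ccc([N:4]2[CH2:1][CH2:5][C:7]2=O)cc1`. N4 carries a phenyl ring, and that ring bears a methoxy group at the position opposite the nitrogen. C7, the other neighbour of N4 in the ring, is a carbonyl carbon, with its oxygen outside the ring. C1 and C5 are plain methylene groups, each with two hydrogens; C1 is bonded to N4, and C5 is bonded to C7. The ring therefore runs N4, C1, C5, C7 and back to N4, four atoms in all, and the compound is a cyclic amide, a beta-lactam.

Now the change as drawn: `COc1ccc([N:4]2[CH2:1][CH2:5][C:7]2=O)cc1>>COc1ccc([N:4]=[C:7]=O)cc1.[CH2:1]=[CH2:5]`. Walk round the ring bond by bond. Two of its four bonds are lost: C5-C7 breaks, and C1-N4 breaks. These two share no atom; they stand opposite each other in the ring. The other two remain, and each changes its order. C5-C1 rises to a double bond, and the two methylene groups leave as ethene, `C=C`. N4-C7 rises to a double bond, and C7 then holds double bonds to both N4 and its oxygen, which makes the aryl isocyanate `COc1ccc(N=C=O)cc1`. No bond forms between atoms that were apart. No hydrogen changes place, and the phenyl ring and the methoxy group pass through unchanged. Neither side of the arrow shows a formal charge. One molecule goes in, and two come out.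

So how high is the cost of that cleavage?

Energies are electronic, at B3LYP-D3(BJ)/def2-SVP; the barrier is counted from the minimum at the reactant end of the path; each number in a solvent rests on single points at the gas-phase geometries and is set against the gas phase; 0.5 kcal/mol or less counts as about the same. The calculation finds a barrier of 56.4 kcal/mol in the gas phase for this step. At the reactant end of the path stands the intact ring, with C1-N4 and C5-C7 in place. With the conductor-like model, acetonitrile lowers the barrier by 1.1 kcal/mol; toluene lowers it by 0.6 kcal/mol. With SMD, acetonitrile lowers the barrier by 0.6 kcal/mol; toluene raises it by 0.4 kcal/mol: the second counts as about the same as in the gas phase. For toluene SMD leaves the barrier 1.0 kcal/mol above the conductor-like model's, the larger of the two gaps between the models. By charge is meant the IAO charge. The labelled atoms are the four ring atoms as drawn, N4, C1, C5 and C7: C5-C7 and C1-N4 break, while C5-C1 and N4-C7 each rise to a double bond. At the transition state the labelled atoms bear 0.19 e more charge, signs aside, than at the reactant end of the path. In every 100 steps computed alike whose labelled atoms bear over 0.10 e more charge, signs aside, at the transition state, acetonitrile in the conductor-like model lowers the barrier in 64, raises it in 16 and leaves it about the same in 20: this step belongs to the 64 with the lower barrier; in SMD acetonitrile lowers this step's barrier.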